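`COC(=O)C[C@@:8]1([Cl:6])[N:9]=[N:4]1`

Which bonds have to break, and which have to be made, among C8, N9, N4 and Cl6 in `COC(=O)C[C@@:8]1([Cl:6])[N:9]=[N:4]1>>COC(=O)C[C:8][Cl:6].[N:9]#[N:4]`? The step drawn here, read from left to right, is a loss of dinitrogen from a diazirine to a carbene.

C8-N9 and C8-N4 are the two bonds that break. Both are ring bonds of the reactant, and both end at C8. Between the labelled atoms, no pair that stands apart on the left is joined on the right, so the drawing has no new link to make. N9-N4 is already a double bond in the ring as drawn, and it is a triple bond on the right of the arrow.

What is the reactant? It is a neutral molecule built on a three-membered ring of C8, N9 and N4. N9 and N4 are bonded to each other and each to C8, and neither bears a further substituent. C8 is the ring's only carbon and has four bonds: to N9, to N4, to Cl6 and to an unlabelled methylene carbon.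

What sits at C8 beyond the ring? Cl6 is a chlorine atom bonded directly to the ring carbon, and C8-Cl6 is drawn as a single bond on both sides of the arrow. The methylene carbon joins C8 to a methyl ester group, with its carbonyl oxygen and its methoxy oxygen. This chain carries no labels, and its drawn bonds stay as they are.

What stands on the right? There are two neutral molecules. One is dinitrogen, N9 and N4 with nothing else attached. The other holds C8 as a carbene centre with two bonds, to Cl6 and to the methylene carbon.

The geometries come from B3LYP-D3(BJ)/def2-SVP; the barriers, electronic energies in the gas phase, count from the reactant at its lowest located minimum. This step's barrier is 35.0 kcal/mol at B3LYP-D3(BJ)/def2-SVP and 30.0 kcal/mol at B3LYP-D3(BJ)/def2-TZVP: it moves by -5.0 kcal/mol. Among the 56 steps of its class computed alike the median move is -4.4 kcal/mol; between -5.3 kcal/mol and -3.3 kcal/mol lie eight of ten: this step lies inside that span. The barrier at B3LYP-D3(BJ)/def2-SVP with the class's median added came within 1.1 kcal/mol of the barrier at B3LYP-D3(BJ)/def2-TZVP in eight of ten or more of these steps: allow for as much on a next step of the class. For this step too the sum came within the allowance: 30.6 kcal/mol, 0.6 kcal/mol from its barrier at B3LYP-D3(BJ)/def2-TZVP; without the median added the miss is 5.0 kcal/mol; this step is itself among the 56 steps counted.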